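`FC(F)(F)[C:2]#[N+:6][O-:9].C[CH:7]=[O:4]`

One swap to keep in mind: C2 carries a trifluoromethyl group in one member and a hydrogen in the other. Nothing else differs. The trifluoromethyl partner is `[O-][N+]#CC(F)(F)F`, the hydrogen partner is `C#[N+][O-]`, and both meet `CC=O`.

Drawn out for the trifluoromethyl member, the step is `FC(F)(F)[C:2]#[N+:6][O-:9].C[CH:7]=[O:4]>>C[C@@H:7]1[O:9][N:6]=[C:2](C(F)(F)F)[O:4]1`. Two bonds form, C2-O4 and O9-C7, and the product has a ring of five atoms: C2, O4, C7, O9 and N6. As drawn, C2-N6 goes from triple to double, and O4-C7 drops to a single bond. The formal charges on N6 and O9 are gone in the product.

Note where the varied group stands: directly on a reacting atom, C2, which takes on the new bond to O4. At the other end of the partner, O9 bonds to C7, with N6 between O9 and C2.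

What does the swap do to the barrier? And does it shift the balance between the two new bonds?

Energies come in here: the level is ωB97M-V/def2-TZVP//B3LYP-D3(BJ)/def2-SVP in the gas phase, the energies are given in electronic energy and a barrier is counted from the separated molecules, unless something else is named. For the barrier itself, from the hydrogen member to the trifluoromethyl member the barrier in electronic energy above the separated molecules at ωB97M-V/def2-TZVP//B3LYP-D3(BJ)/def2-SVP in the gas phase goes down by 1.2 kcal/mol, from 14.9 kcal/mol to 13.7 kcal/mol.

Now the transition states, and a convention for them: bond orders are Wiberg bond orders in the IAO basis, at B3LYP-D3(BJ)/def2-SVP. Start at the substituted carbon. How far has C2-O4 come in each member, measured against O9-C7 at the other end of the ring?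

C2-O4 and O9-C7 are about equally far along at the transition state of the trifluoromethyl member. Then the other member: C2-O4 and O9-C7 are about equally far along at the transition state of the hydrogen member.

Setting the pair side by side, the two members are about the same in the mean share of their change in bond order that the two forming bonds have made, the share of its change in bond order that C2-O4 has made, the share of its change in bond order that O9-C7 has made and the synchronicity, all at the transition state.

Where do these saddle points sit on the path? The transition state is early in both members.

And where does the step end? The reaction energy in electronic energy between the separate, relaxed molecules of the two sides at ωB97M-V/def2-TZVP//B3LYP-D3(BJ)/def2-SVP in the gas phase for the hydrogen member, -39.8 kcal/mol, is higher than that for the trifluoromethyl member, -43.6 kcal/mol.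

Back to the pair of barriers for a final check, where the barrier in electronic energy above the separated molecules at B3LYP-D3(BJ)/def2-SVP in the gas phase for the hydrogen member, 13.1 kcal/mol, is higher than that for the trifluoromethyl member, 11.8 kcal/mol.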